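Notes to self on one fragmentation step, forecast against calculation. The forecaster could see the drawn structures, the list of bonds that change, the method and the medium. It could see no length, no bond order, no charge and no energy.

The step as drawn is `O=[C:3]([O:5][CH:2]([OH:1])[OH:6])[CH3:10]>>[H]/[O+:1]=[C-:2]\[OH:6].[CH4:10].O=[C:3]=[O:5]`. The reactant `[CH3:10][C:3](=O)[O:5][CH:2]([OH:1])[OH:6]` carries a methyl carbon C10 on the carbonyl carbon C3. C3 is bonded to O5, and O5 to C2. C2 bears H2 and the two hydroxyl oxygens O1 and O6. On the product side there are three molecules: `[H]/[O+:1]=[C-:2]\[OH:6]`, `[CH4:10]` and `O=[C:3]=[O:5]`. Reading the two sides against each other, C10-H2 forms, while C2-H2 breaks, C10-C3 breaks and C2-O5 breaks. The reacting atoms C2, O5, C3, C10 and H2 make a ring of five atoms.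

Now the forecaster's reasoning. The forecaster reasoned that the two hydroxyl groups on C2 would help to expel O5 and would stabilise the carbene fragment. It reasoned that a carbene would all the same be a high-energy product. The forecaster judged the methyl carbon to be a poor acceptor for the hydrogen, since cutting it off C3 would leave a carbon with no stabilising substituent. The forecaster concluded that the products should lie above the reactant in energy, so that the transition state should look like the products and be late. The new bond from C10 to H2 was expected to be only a little stretched from its final length. The C2-O5 bond was expected to be long, with the carbene character of C2 largely developed. For the barrier, the forecaster argued that breaking a carbon-carbon and a carbon-oxygen bond while moving a hydrogen between two carbons should cost a lot, above what pericyclic fragmentations commonly need.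

Bond orders (Wiberg, IAO basis) and IAO charges are ours, at B3LYP-D3(BJ)/def2-SVP on the geometries of the RGD1 data set. The saddle point and the energies are that set's own: electronic energies at B3LYP-D3/TZVP in the gas phase, each side as the set optimised it, each molecule on its own. The set assigned the saddle point to this reaction with a trained classifier, and it reports no path followed from it at a DFT level.

Geometry of the five-membered ring comes next in my notes. The calculation gives 1.50 Å for C10-H2 and 1.30 Å for C2-H2 and 2.21 Å for C10-C3 and 2.18 Å for C2-O5 at the transition state. For the bond orders of the hydrogen's two bonds, the calculation gives a bond order of 0.54 for C2-H2 and a bond order of 0.35 for C10-H2. On the two heavy-atom bonds: the bond order of C2-O5 at the transition state, 0.17, is smaller than that of C10-C3, 0.33. Turned into shares of change: C2-O5 stands at 81% of its change in bond order at the transition state, and C10-C3 stands at 67% of its change in bond order. For the hydrogen's bonds: C2-H2 stands at 40% of its change in bond order, and C10-H2 stands at 35% of its change in bond order. Comparing across the ring: at the transition state, C2-H2 is less advanced than C2-O5, and C2-H2 and C10-H2 are about equally far along at the transition state. As an overall figure, the four forming and breaking bonds have made 56% of their change in bond order on average at the transition state, and the calculation also gives a synchronicity of 0.78 at the transition state. For the charges, the calculation puts -0.68 e on C10 at the transition state and 0.40 e on C2.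

Now the energies. The calculation gives a 90.8 kcal/mol barrier above the reactant. Between the two sides it gives a 39.8 kcal/mol reaction energy. For the back reaction it gives a 50.9 kcal/mol reverse barrier above the separate products.

Verdicts, item by item. On the new bond to hydrogen: the blind forecast of 1.45 Å for C10-H2 at the transition state was 0.05 Å too short, which counts as a hit. Even so, the bond is further from its final length than the guess of "only a little stretched" suggests. On the carbon-oxygen bond that breaks: the forecast of 1.95 Å for C2-O5 was 0.23 Å too short. On the position of the saddle point: the blind forecast that the transition state would be late does not hold: the saddle point is central. On the height: the blind forecast of 68.0 kcal/mol for the barrier was 22.8 kcal/mol too low.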